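`C[C:2](=[O:4])[C:5](c1cccnc1)=[C:8]=[O:6].CO[C:10]#[CH:1]>>CO[c:10]1[o:4][c:2](C)[c:5](-c2cccnc2)[c:8](=[O:6])[cH:1]1`

`CC[C:5](=[C:8]=[O:6])[C:2](C)=[O:4].CO[C:10]#[CH:1]>>CC[c:5]1[c:8](=[O:6])[cH:1][c:10](OC)[o:4][c:2]1C`

As drawn, from left to right, either reaction is a [4+2] cycloaddition of an alpha-oxoketene with an alkyne to a 4H-pyran-4-one.

What stays the same in both the 3-pyridyl member and the ethyl member is the alkyne, methoxyacetylene, and the core of the alpha-oxoketene that it meets. The alkyne has a hydrogen on C1 and a methoxy group on C10. The alpha-oxoketene has a ketene unit, with C5 double-bonded to C8 and C8 double-bonded to O6, and an acetyl group on C5, whose carbonyl carbon C2 bears a methyl group and is double-bonded to O4. Two bonds form in each reaction: O4-C10, from the acetyl oxygen to the methoxy-bearing alkyne carbon, and C8-C1, from the ketene carbon to the hydrogen-bearing alkyne carbon. No bond is drawn as breaking outright. O4-C2 drops to a single bond, C5-C8 drops to a single bond, C2-C5 rises to a double bond, and the triple bond C10-C1 becomes a double bond.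

The one group that is changed sits on C5. The 3-pyridyl member has a pyridine ring there, bonded through a ring carbon with one further ring carbon between that atom and the ring nitrogen; the ethyl member has an ethyl group, bonded through its methylene end. C5 is at neither end of a new bond; it stands next to C8, which gains one.

Each product has a six-membered ring of one oxygen and five carbons, with a ketone opposite that oxygen. In both products the methoxy group remains on C10, the methyl group on C2, and O6 on C8 as the ketone oxygen.

Gaps of 1.0 kcal/mol or less are left uncalled; for either member a barrier is the height above the separated molecules; no structure is optimised anew for either level: the geometries are those of B3LYP-D3(BJ)/def2-SVP; all barriers here are electronic energies in the gas phase.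

At B3LYP-D3(BJ)/def2-SVP the barrier is 5.6 kcal/mol for the 3-pyridyl member and 7.2 kcal/mol for the ethyl member; between the two lies a gap of 1.6 kcal/mol, the 3-pyridyl member being the lower.

The barriers at ωB97M-V/def2-TZVP are 11.0 kcal/mol for the 3-pyridyl member and 13.3 kcal/mol for the ethyl member: the two lie 2.3 kcal/mol apart, and the 3-pyridyl member has the lower barrier.

Between B3LYP-D3(BJ)/def2-SVP and ωB97M-V/def2-TZVP the two barriers move by +5.4 kcal/mol (the 3-pyridyl member) and +6.1 kcal/mol (the ethyl member): the gap (the ethyl member's barrier less the 3-pyridyl member's) goes from +1.6 kcal/mol to +2.3 kcal/mol and so moves by 0.7 kcal/mol.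

Across 301 counted pairs of 218 reactions in this class, the same change of level moves a barrier by 7.6 kcal/mol in the median and a pair's gap by 0.5 kcal/mol, sizes without sign; eight of ten gaps move by 0.9 kcal/mol or less; counted over the 196 pairs whose gap is called at B3LYP-D3(BJ)/def2-SVP: the same order at ωB97M-V/def2-TZVP in 168, the other order in none, too close to call in 28; this pair is one of those counted.

As for a further pair of this class, the gap at B3LYP-D3(BJ)/def2-SVP stands for the gap at ωB97M-V/def2-TZVP, give or take 0.9 kcal/mol in eight cases of ten; the barriers themselves move at least twice as far: 7.6 kcal/mol in the median against 0.5 kcal/mol; the 0.9 kcal/mol comes from the spread of the gaps' moves and says nothing of the error of either level.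

Here the gap moves by 0.7 kcal/mol, which is within the allowance of 0.9 kcal/mol; and the order stands: the lower barrier is the 3-pyridyl member's at B3LYP-D3(BJ)/def2-SVP and at ωB97M-V/def2-TZVP.

How often such an estimate holds was counted on some computed cases of the class; for further cases it may hold less often.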